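`C/[CH:4]=[N+:8](/C)[O-:7].C[C:3]#[CH:2]`

Let us start with the bonds. Two must be made: C4-C3 forms and O7-C2 forms. Here are the partners on the board: `C/[CH:4]=[N+:8](/C)[O-:7]` and `C[C:3]#[CH:2]`, and the ring we are heading for, `C[C@H:4]1[N:8](C)[O:7][CH:2]=[C:3]1C`.

We read off what the drawings give us. C4 is doubly bonded to N8, and N8 carries the formal positive charge, a methyl group and the negatively charged O7. C3 and C2 share the triple bond; C3 bears a methyl group, C2 a hydrogen. In the ring, C4 is joined to C3 and O7 to C2, so the five reacting atoms C4, N8, O7, C2 and C3 close a five-membered ring. The drawings also show that C4-N8 drops to a single bond, and the triple bond of the alkyne ends as a double bond inside the ring. The formal charges on N8 and O7 are gone in the ring.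

What is open? Where on the path does the transition state lie? How far has each new bond come there? Do the bond changes run in a single sweep or in separate phases? And how high is the barrier?

We need our conventions on the board, then we walk. On the bonding side, bond orders are Wiberg bond orders in the IAO basis and charges are IAO charges. On the energy side, barriers are counted from the complex of the two partners; unless something else is named they are given in electronic energy, in the gas phase, at B3LYP-D3(BJ)/def2-SVP.

Now we set out from the reactant end and stop on the climb, with our eyes on the two gaps that have to close, carbon to carbon and oxygen to carbon. The calculation gives that at 24% of the stretch of the path in which the bonds change the electronic energy at B3LYP-D3(BJ)/def2-SVP in the gas phase is 17.2 kcal/mol above the complex of the two partners, with C4-C3 at 2.39 Å (bond order 0.17), O7-C2 at 2.24 Å (0.19).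

Next we ask where the top is. According to the calculation, the transition state comes at 38% of the stretch of the path in which the bonds change, and judged by how far the bond changes have come, the transition state is early. We look at the two new bonds at that place: C4-C3 and O7-C2 are about equally far along at the transition state. As for the form of the whole passage, the calculation finds that along the path the bonds change in one stage.

How high is the top? The calculation gives a 19.8 kcal/mol barrier in electronic energy above the complex of the two partners at B3LYP-D3(BJ)/def2-SVP in the gas phase. Beside it we write the second value, which the calculation gives as a 23.9 kcal/mol barrier in electronic energy above the complex of the two partners at M06-2X/def2-TZVP//B3LYP-D3(BJ)/def2-SVP in the gas phase.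

Where does each new bond reach its midpoint? In the calculation, C4-C3 is half changed at 50% of the stretch of the path in which the bonds change, and O7-C2 is half changed at 55% of that stretch.

What remains is the product end. There we look again at the same two contacts, now as ring bonds, and at the energy beside them. The calculation gives that at 99% of the stretch of the path in which the bonds change the electronic energy at B3LYP-D3(BJ)/def2-SVP in the gas phase is -30.5 kcal/mol above the complex of the two partners, with C4-C3 at 1.56 Å (bond order 0.95), O7-C2 at 1.45 Å (0.99).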